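Which bonds change in the step `C[CH:7]=[O:6].[H]/N=[C:5](/C)[C:4]#C>>[H]/N=[C:5](/C)[O:6][C@H:7](C)[C:4]#C`, and how high is its barrier? In the aldehyde the carbonyl carbon C7 bears a methyl group and a hydrogen, and its double bond goes to O6, which carries nothing else. In the imine C5 bears a methyl group and a double bond to a nitrogen that carries one hydrogen, and its third neighbour is C4, the inner carbon of a terminal alkyne. A carbon-carbon bond forms, a carbon-oxygen bond forms, a carbon-carbon bond breaks and a carbon-oxygen double bond becomes a single bond: this pattern the step shares with the other members of its class, steps that start from two molecules, all from a public data set, all recomputed at one level. Membership goes by the changing bonds and by which of them share an atom, not by what else the molecules bear; the largest member has 10 non-hydrogen atoms.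

Here the carbon-carbon bond that forms is C4-C7, and the carbon-oxygen bond that forms is C5-O6. C5-C4 breaks, and C7-O6 drops to a single bond. The atoms C4, C5, O6 and C7 are the reacting atoms, and at the saddle point they make a ring of four atoms. The product is one molecule in which O6 bridges C5 and C7. C5 now bears the methyl group, the double bond to nitrogen and O6, and C7 bears a methyl group, a hydrogen, O6 and C4 with its alkyne. These four groups on C7 differ, and the drawing gives C7 one configuration.

Measured from the separated molecules, the two barriers share one level, B3LYP-D3(BJ)/def2-SVP, which also gave geometries and harmonic frequencies; each gas counts as ideal, 1 atm, 298.15 K; in this class two molecules meet at the saddle point. The Gibbs free energy of activation is the electronic barrier plus the changes in zero-point energy and thermal enthalpy, plus the entropy term, which is minus the temperature times the change in entropy. For this step the calculation gives 66.6 kcal/mol in electronic energy and 78.7 kcal/mol in free energy: its correction is +12.1 kcal/mol. By itself the entropy term is +13.2 kcal/mol: two molecules that moved freely are one unit at the saddle point, and that motion is now vibration. Four in five of 72 counted steps of the class show a correction from +11.1 kcal/mol to +15.2 kcal/mol, median +13.2 kcal/mol; this step's correction lies inside that range. To estimate a further step of this class, add 13.2 kcal/mol to its electronic barrier and expect to be within 2.1 kcal/mol, as for at least four in five counted steps. 66.6 kcal/mol plus 13.2 kcal/mol makes 79.8 kcal/mol; computed: 78.7 kcal/mol; the gap, 1.1 kcal/mol, lies inside the margin.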